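`CC[CH:3]=[N+:7]=[N-:1].CCS[CH:4]=[CH2:2]`

On the board we have an ethyl group on C3, the carbon of the diazo unit, and an ethylthio group on C4 of the alkene, while C2 is a bare methylene end: `CC[CH:3]=[N+:7]=[N-:1].CCS[CH:4]=[CH2:2]>>CCS[C@H:4]1[N:1]=[N:7][C@@H:3](CC)[CH2:2]1`. As drawn, from left to right, this step is a 1,3-dipolar cycloaddition of a diazo compound to an alkene. Two bonds form, C3-C2 and N1-C4, and the product ring has five atoms. C2-C4 drops to a single bond, and C3-N7 drops to a single bond.

What height should we look for? The forecaster reasoned that a bare diazo compound should add to a bare alkene fairly easily. It reasoned that the ethyl group should raise the energy of the dipole and that the alkylthio group should raise that of the alkene. The forecaster expected a poorer frontier orbital match and less stabilization at the transition state. It expected some further cost at the forming C3-C2 bond and at the substituted C4. The forecaster concluded that the barrier should lie somewhat above the parent case. For the reaction energy, trading two pi bonds for two sigma bonds should run strongly downhill. The forecaster expected the substituents to temper that slightly.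

We need a convention before any energy. Energies are given in electronic energy at ωB97M-V/def2-TZVP//B3LYP-D3(BJ)/def2-SVP in the gas phase and a barrier is counted from the separated molecules, unless something else is named. The climb comes out as a barrier of 12.1 kcal/mol above the separated molecules, in electronic energy at ωB97M-V/def2-TZVP//B3LYP-D3(BJ)/def2-SVP in the gas phase. The blind forecast of 18.0 kcal/mol for the barrier in electronic energy above the separated molecules at ωB97M-V/def2-TZVP//B3LYP-D3(BJ)/def2-SVP in the gas phase was 5.9 kcal/mol too high.

Now we walk along the kinds of energy. Next comes a barrier of 14.0 kcal/mol above the separated molecules, in electronic energy with zero-point energy at ωB97M-V/def2-TZVP//B3LYP-D3(BJ)/def2-SVP in the gas phase. Then we have a barrier of 13.1 kcal/mol above the separated molecules, in enthalpy at ωB97M-V/def2-TZVP//B3LYP-D3(BJ)/def2-SVP in the gas phase. The free energy stands at a barrier of 27.7 kcal/mol above the separated molecules, in free energy (harmonic, 1 atm) at ωB97M-V/def2-TZVP//B3LYP-D3(BJ)/def2-SVP in the gas phase. Grimme's treatment of the low modes gives a barrier of 27.8 kcal/mol above the separated molecules, in free energy (low modes after Grimme, 1 atm) at ωB97M-V/def2-TZVP//B3LYP-D3(BJ)/def2-SVP in the gas phase.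

A standard state is the reference concentration at which every dissolved species is counted when a free energy is quoted. The molar state brings a barrier of 25.8 kcal/mol above the separated molecules, in free energy (harmonic, 1 M) at ωB97M-V/def2-TZVP//B3LYP-D3(BJ)/def2-SVP in the gas phase. Its low-mode version has a barrier of 25.9 kcal/mol above the separated molecules, in free energy (low modes after Grimme, 1 M) at ωB97M-V/def2-TZVP//B3LYP-D3(BJ)/def2-SVP in the gas phase.

Let us now move the zero to the complex of the two partners. The calculation places the saddle point at a barrier of 16.6 kcal/mol above the complex of the two partners, in electronic energy at ωB97M-V/def2-TZVP//B3LYP-D3(BJ)/def2-SVP in the gas phase. Zero-point energy brings a barrier of 17.7 kcal/mol above the complex of the two partners, in electronic energy with zero-point energy at ωB97M-V/def2-TZVP//B3LYP-D3(BJ)/def2-SVP in the gas phase. The enthalpy ladder has a barrier of 16.2 kcal/mol above the complex of the two partners, in enthalpy at ωB97M-V/def2-TZVP//B3LYP-D3(BJ)/def2-SVP in the gas phase. In free energy we find a barrier of 21.7 kcal/mol above the complex of the two partners, in free energy (harmonic, 1 atm) at ωB97M-V/def2-TZVP//B3LYP-D3(BJ)/def2-SVP in the gas phase. The low modes after Grimme give a barrier of 19.9 kcal/mol above the complex of the two partners, in free energy (low modes after Grimme, 1 atm) at ωB97M-V/def2-TZVP//B3LYP-D3(BJ)/def2-SVP in the gas phase.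

How far apart do the two zeros lie? Counted from the complex of the two partners the barrier in electronic energy at B3LYP-D3(BJ)/def2-SVP in the gas phase is 7.0 kcal/mol higher than counted from the separated molecules. The depth of the complex is no sharp number here: in a double-zeta basis close partners borrow each other's basis functions, and that lowers both the complex and the transition state by a few kcal/mol against the separated molecules.

Where does the step lead? We note a -29.3 kcal/mol reaction energy between the minima at the two ends of the path, in electronic energy at B3LYP-D3(BJ)/def2-SVP in the gas phase. The step shows a -36.9 kcal/mol reaction energy between the minima at the two ends of the path, in electronic energy at ωB97M-V/def2-TZVP//B3LYP-D3(BJ)/def2-SVP in the gas phase. The two sides show a -41.3 kcal/mol reaction energy between the separate, relaxed molecules of the two sides, in electronic energy at ωB97M-V/def2-TZVP//B3LYP-D3(BJ)/def2-SVP in the gas phase. The blind forecast of -34.0 kcal/mol for the reaction energy in electronic energy between the separate, relaxed molecules of the two sides at ωB97M-V/def2-TZVP//B3LYP-D3(BJ)/def2-SVP in the gas phase was 7.3 kcal/mol too high.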